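Start with the groups around the reacting atoms in `[H]/[N:7]=[CH:9]/[C:1](C)(C)[C:2](C)(N)[OH:6]>>C[C:1](C)=[CH:9][NH2:7].C[C:2](N)=[O:6]`. C2 carries a methyl group, an amino group and the hydroxyl oxygen O6 with its hydrogen H6, and its fourth bond goes to C1. So C2 is a hemiaminal carbon. Next door, C1 is quaternary: two methyl groups, C2 and C9, and no hydrogen. C9 is the imine carbon, with one hydrogen of its own and a double bond to N7. N7 carries one hydrogen, unlabelled, which stays on it through the step. The reactant is a single open-chain molecule, and the reacting atoms run along it in the sequence H6, O6, C2, C1, C9, N7. By its class are meant the steps of two public data sets, computed anew, that share its pattern of bonds formed, broken and changed in order between the same elements.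

The step splits this one molecule into two, with one bond forming, two breaking and three changing order. H6 passes from O6 to N7: O6-H6 breaks and N7-H6 forms. C2-C1 breaks, and that is the carbon-carbon bond joining the two fragments. C2-O6 rises to a double bond. C1-C9 rises to a double bond. N7-C9 drops to a single bond. At the saddle point the reacting atoms form a ring of six atoms. The methyl groups on C1 and C2, the amino group on C2 and the hydrogen on C9 are bystanders: none of their bonds is among those that change. What comes apart are the enamine `C[C:1](C)=[CH:9][NH2:7]`, with its new carbon-carbon double bond and an amino group on C9, and acetamide `C[C:2](N)=[O:6]`, with its new carbonyl group at C2.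

Both barriers are electronic energies in the gas phase, counted from the minimum at the reactant end of the path, on geometries from B3LYP-D3(BJ)/def2-SVP. At M06-2X/def2-TZVP this step's barrier is 32.3 kcal/mol, at ωB97M-V/def2-TZVP 33.8 kcal/mol: a move by +1.5 kcal/mol. For that change the class's median is +0.5 kcal/mol over 31 steps computed alike; eight of ten lie between -0.1 kcal/mol and +1.4 kcal/mol; this step lies over the upper end of that span. Between M06-2X/def2-TZVP and ωB97M-V/def2-TZVP the class's median move is small, +0.5 kcal/mol: on a next step of this class computed alike it is the allowance that counts: 0.9 kcal/mol around the barrier at M06-2X/def2-TZVP with the median added, as in eight of ten or more of these steps. On this step itself 32.3 kcal/mol with the median added gives 32.8 kcal/mol, 1.0 kcal/mol from the 33.8 kcal/mol at ωB97M-V/def2-TZVP: outside that allowance; with nothing added the two barriers lie 1.5 kcal/mol apart; this step is itself among the 31 steps counted.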